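At the reactant end of the path, before any bond has started to change, the molecule is a bicyclic lactone, `O=[C:8]1[C@@H:6]2C[C@H](c3cccc(Cl)c3)[C@@H:1]([CH:5]=[CH:7]2)[O:3]1`. The step as drawn is `O=[C:8]1[C@@H:6]2C[C@H](c3cccc(Cl)c3)[C@@H:1]([CH:5]=[CH:7]2)[O:3]1>>O=[C:8]=[O:3].Clc1cccc([C@H]2C[CH:6]=[CH:7][CH:5]=[CH:1]2)c1`. The step drawn here, read from left to right, is a retro-Diels-Alder loss of carbon dioxide from the bicyclic adduct of a 2-pyrone and an alkene.

How is the reactant built? C1 and C6 are its two bridgeheads, and three bridges of two atoms each run between them. The first bridge is the lactone: O3 sits on C1, and O3 is bonded to C8, which carries the carbonyl oxygen and is bonded to C6. The second bridge is the alkene, with C5 on C1, C7 on C6 and the double bond C7-C5 between them. The third bridge is saturated: a methylene group on C6, joined to a ring carbon on C1 that bears a chlorophenyl group. Any two bridges, with the two bridgeheads, make a six-membered ring, and the cage holds three such rings.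

Which bonds break? Two bonds break, C6-C8 and C1-O3. Each joins the lactone bridge to one bridgehead. No new bond forms between separate atoms, and C8 and O3 leave as one unit along with the carbonyl oxygen.

What becomes of the bonds that stay? O3-C8 rises to a double bond, which gives `O=C=O`. In the carbon ring left behind, C6-C7 rises to a double bond and C5-C1 rises to a double bond, while C7-C5 drops to a single bond. The ring that remains is the six-membered diene `Clc1cccc([C@H]2C[CH:6]=[CH:7][CH:5]=[CH:1]2)c1`, with its double bonds running from C6 to C7 and from C5 to C1.

What does the step bear at the reacting atoms? C1 carries one hydrogen, O3, C5 and the ring carbon with the aryl group. C6 carries one hydrogen, C8, C7 and the methylene group. C5 and C7 each carry one hydrogen. The aryl group therefore stands next to C1, on a saturated ring carbon, and the neighbour of C6 on that bridge is the plain methylene group. The chlorine sits on the aryl ring, meta to the carbon that joins it to the bicycle. As drawn, the aryl ring, its chlorine and the two saturated ring carbons keep their bonds from end to end.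

How far a bond has come means the share that it has made of its change in Wiberg bond order between the path's two ends; energies are electronic, at B3LYP-D3(BJ)/def2-SVP, in the gas phase, counted from the minimum at the reactant end of the path. 32.9 kcal/mol up to the saddle point, -9.0 kcal/mol from end to end of the path. At the saddle point C6-C8 measures 1.77 Å (bond order 0.60) and C1-O3 measures 2.23 Å (bond order 0.25).

At the saddle point the two breaking bonds have come 54% of their way on the mean; its class, 246 steps computed alike, has a median of 54%, with eight of ten from 53% to 55%: this step lies at that median. These steps split at their median reaction energy, -9.5 kcal/mol: the more downhill half has its saddle points at a median of 54%, the other half at 54%: within a point of each other: in this class the two halves do not part; this step is of the less downhill half. Beside two other classes computed alike, from the most downhill on, each with its median reaction energy and the median of how far the bonds have come at its saddle points: a 1,3-dipolar cycloaddition of a nitrile ylide to an alkene, 171 steps: -61.9 kcal/mol, 23%; this step's class, 246 steps: -9.5 kcal/mol, 54%; a loss of dinitrogen from a 2,5-disubstituted tetrazole to a nitrile imine, 328 steps: +20.2 kcal/mol, 68%.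

Of every 100 steps of this step's class 0 have the bond in C6-C8's place further along at the saddle point, 100 the one in C1-O3's place, and in 0 the two are level or no call can be made; in this step C1-O3 is the further along. A next step of this step's class has one point to allow for around the class's median: eight of ten or more of its steps keep within that. This step's barrier is better taken from ωB97M-V/def2-TZVP, which on the same geometries gives 40.6 kcal/mol. At ωB97M-V/def2-TZVP the median reaction energy for the 1,3-dipolar cycloaddition of a nitrile ylide to an alkene would be about -70 kcal/mol in place of -61.9 kcal/mol.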